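Let us take this ring opening slowly, and start with what you can read straight off the drawing. The reactant is `[H]/N=[C:1]1/[CH:8]=[CH:6][C-:4]=[NH+:9]1`, a ring of five atoms. C1 carries an imine nitrogen outside the ring, and that nitrogen bears one hydrogen. Inside the ring, C1 is bonded on one side to C8 and on the other side to N9. N9 is drawn with a hydrogen and a positive formal charge. Its other neighbour is C4, drawn with a negative formal charge and with no hydrogen. C6 and C8 each carry one hydrogen and are drawn with a double bond between them.

Now look at the product, `N=[C:1]=[CH:8][CH:6]=[C:4]=[NH:9]`. What has happened? The ring is gone and an open chain is left, with a nitrogen at each end. Only one bond breaks as drawn, and that is N9-C1. Around it the drawing rearranges. C8-C1 rises to a double bond, C6-C8 drops to a single bond, and C6-C4 rises to a double bond. The formal charges on C4 and N9 are absent from the product as drawn.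

That leaves you with questions that the drawing alone leaves open. How long is N9-C1 at different places along the path? Where along the path does the transition state lie? Do the bonds change in one go or in separate stages? And how high is the climb?

Two conventions are needed for what comes next. On the bonding side, the bond orders are of Wiberg's kind, in the IAO basis and the charges are IAO charges. On the energy side, energies are given in electronic energy at B3LYP-D3(BJ)/def2-SVP in the gas phase, unless something else is named, and a barrier is counted from the minimum at the reactant end of the path.

Start near the reactant end and keep your eye on the breaking bond: at 22% of the stretch of the path in which the bonds change the electronic energy at B3LYP-D3(BJ)/def2-SVP in the gas phase is 14.5 kcal/mol above the minimum at the reactant end of the path, with N9-C1 at 1.72 Å (bond order 0.74). Where does this bond pass the midpoint of its change? In the calculation, N9-C1 reaches half of its change at 45% of the stretch of the path in which the bonds change.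

Next, where is the top? According to the computed path, the transition state comes at 61% of that stretch. In terms of the bonds, judged by how far the bond changes have come, the transition state is late. And as for the sequence, along the path the bonds change in one stage.

How high is the top, then? The path itself has a barrier in electronic energy above the minimum at the reactant end of the path at B3LYP-D3(BJ)/def2-SVP in the gas phase that comes to 27.6 kcal/mol. Single-point energies on the same geometries yield a barrier in electronic energy above the minimum at the reactant end of the path at ωB97M-V/def2-TZVP//B3LYP-D3(BJ)/def2-SVP in the gas phase that comes to 34.4 kcal/mol.

Finally, step past the saddle point towards the open chain and look once again at the distance between N9 and C1: at 77% of the stretch of the path in which the bonds change the electronic energy at B3LYP-D3(BJ)/def2-SVP in the gas phase is 25.3 kcal/mol above the minimum at the reactant end of the path, with N9-C1 at 2.29 Å (bond order 0.18).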